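All the forecaster had in hand were the drawn structures, the list of bonds that change, the level and the medium; it saw no number from the calculation. Partner A is `C[CH3:7]`, which bears C7 and H7, and partner B is `[H]/[N:2]=[C:5](C)/[C:3](C)=[CH:6]/O`, which bears N2, C3, C5 and C6. Read the drawing of partner B along its chain: N2 is doubly bonded to C5, C5 is singly bonded to C3, and C3 is doubly bonded to C6. A hydrogen sits on N2, a methyl group sits on C5, another sits on C3, and a hydroxyl group sits on C6. Partner A brings nothing but single bonds. Three bonds change outright: C6-C7 forms, N2-H7 forms, and C7-H7 breaks. In the same step, C5-N2 drops to a single bond, C3-C5 rises to a double bond, and C6-C3 drops to a single bond. The reacting atoms H7, C7, C6, C3, C5 and N2 form a ring of six atoms.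

The forecaster reasoned that the hydrogen came from a plain saturated carbon-hydrogen bond with no pi bond to free it. The forecaster concluded that this would make the step very costly. The forecaster expected a barrier in the range of uncatalysed alkane carbon-hydrogen cleavage in a cyclic transfer. The forecaster reasoned that a strong carbon-hydrogen bond and one pi bond would be lost, and that a carbon-carbon single bond and a nitrogen-hydrogen bond would be gained. The forecaster judged that this balance would put the transition state near the middle of the path. The forecaster expected a long forming C6-C7 bond and a partly formed N2-H7 bond.

Now for the calculated numbers, starting with the cost of the step. Throughout, the level is M06-2X/def2-TZVP//B3LYP-D3(BJ)/def2-SVP in the gas phase and the energies are given in electronic energy, unless something else is named; a barrier is counted from the complex of the two partners. The calculation gives a barrier in electronic energy above the complex of the two partners at M06-2X/def2-TZVP//B3LYP-D3(BJ)/def2-SVP in the gas phase that comes to 46.6 kcal/mol. The blind forecast of 52.0 kcal/mol for the barrier in electronic energy above the complex of the two partners at M06-2X/def2-TZVP//B3LYP-D3(BJ)/def2-SVP in the gas phase came out 5.4 kcal/mol too high. Over the whole step there is a -11.4 kcal/mol reaction energy in electronic energy between the minima at the two ends of the path at M06-2X/def2-TZVP//B3LYP-D3(BJ)/def2-SVP in the gas phase.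

Next, where do the atoms stand at the top of the climb? Take the carbon-carbon bond that has to form. The path ends with C6-C7 measuring 1.54 Å at the product end of the path, and the optimised structure of the transition state has C6-C7 measuring 2.41 Å at the transition state. The forecast of 2.15 Å for C6-C7 came out 0.26 Å too short.

Now the place where the hydrogen lands. The path ends with N2-H7 measuring 1.01 Å at the product end of the path, and the transition state has N2-H7 measuring 1.17 Å at the transition state. The forecast of 1.35 Å for N2-H7 came out 0.18 Å too long.

The old bond to the hydrogen comes next. The path starts with C7-H7 measuring 1.10 Å at the reactant end of the path, and the transition state has C7-H7 measuring 1.56 Å at the transition state.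

What moves in the vibration that carries the system over the top? The transition state has a single imaginary frequency of 977i cm-1. Of the stretching of the three forming and breaking bonds in the imaginary mode, C7-H7 makes up 58%, and of the stretching of the three forming and breaking bonds in the imaginary mode, N2-H7 makes up 41%. Of the stretching of the three forming and breaking bonds in the imaginary mode, C6-C7 makes up 2%.

How far have the bonds come by that point? Here, by bond order is meant the Wiberg bond order in the IAO basis, by charge the IAO charge, at B3LYP-D3(BJ)/def2-SVP. The transition state has C6-C7 with a bond order of 0.31 at the transition state, N2-H7 with a bond order of 0.59 and C7-H7 with a bond order of 0.31. The chain of partner B has C5-N2 with a bond order of 1.40, C3-C5 with a bond order of 1.36 and C6-C3 with a bond order of 1.36. Between the two molecules, partner A has taken up 0.04 e of charge at the transition state, and partner B has given up 0.04 e of charge at the transition state.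

Put those bond orders on a scale from start to finish. C6-C7 has covered 32% of the way to its product bond order at the transition state. N2-H7 has covered 64% of the way to its product bond order, and C7-H7 has covered 68% of the way to its product bond order. Along the path C7-H7 and N2-H7 change together. Along the path the bonds change in one stage, with a synchronicity of 0.79 at the transition state. On average the three forming and breaking bonds stand at 55% of their change in bond order at the transition state. As for the look of the transition state, the blind forecast that the transition state would be central holds: the transition state is central.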